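`CC(C)(C)[C@@H:9]1[CH2:6][C:4](=O)[O:3]1>>CC(C)(C)[CH:9]=[CH2:6].O=[C:4]=[O:3]`

`O=[C:4]1[CH2:6][C@H:9](c2ccc(Br)cc2)[O:3]1>>O=[C:4]=[O:3].Brc1ccc([CH:9]=[CH2:6])cc1`

Read from left to right, both reactions drawn here are of one class: each is a loss of carbon dioxide from a beta-lactone ([2+2] cycloreversion to an alkene).

The single change between the two structures is the group on C9: a tert-butyl group in the tert-butyl member, a 4-bromophenyl group in the 4-bromophenyl member. Each reactant is a beta-lactone, a four-membered ring of three carbons and one oxygen, with a carbonyl oxygen outside the ring. Round the ring in both members: C9 carries the varied group and one hydrogen, C6 is the methylene carbon, C4 is the carbonyl carbon, and O3 links C4 back to C9. Two ring bonds break, C6-C4 and C9-O3, and no bond forms between atoms that were apart. The other two ring bonds, C6-C9 and O3-C4, each rise to a double bond. The varied group sits directly on C9, an atom that loses its bond to O3. The tert-butyl group is joined there through its quaternary carbon, the 4-bromophenyl group through a benzene ring carbon, with the bromine on the ring carbon opposite. Each reaction gives two molecules: carbon dioxide, from C4, O3 and the carbonyl oxygen, and an alkene, from C6 and C9, with C6 as a methylene end and C9 carrying the group.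

One set of geometries, from B3LYP-D3(BJ)/def2-SVP, serves both levels; a barrier means, for both members, the height above the reactant at its lowest located minimum; the numbers compared are electronic energies in the gas phase; gaps of 1.0 kcal/mol or less are left uncalled.

At B3LYP-D3(BJ)/def2-SVP the barrier is 36.3 kcal/mol for the tert-butyl member and 32.0 kcal/mol for the 4-bromophenyl member: the two lie 4.3 kcal/mol apart, and the 4-bromophenyl member has the lower barrier.

For the tert-butyl member the barrier at ωB97M-V/def2-TZVP is 40.8 kcal/mol, for the 4-bromophenyl member it is 39.2 kcal/mol: the two lie 1.6 kcal/mol apart, and the 4-bromophenyl member has the lower barrier.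

The change from B3LYP-D3(BJ)/def2-SVP to ωB97M-V/def2-TZVP moves the tert-butyl member's barrier by +4.5 kcal/mol and the 4-bromophenyl member's by +7.2 kcal/mol; taken as the 4-bromophenyl member's barrier less the tert-butyl member's, the gap is -4.3 kcal/mol at B3LYP-D3(BJ)/def2-SVP and -1.6 kcal/mol at ωB97M-V/def2-TZVP, a move of 2.7 kcal/mol.

Taking the counted pairs of the class together, 196 pairs of 106 reactions, a single barrier moves by a median of 6.1 kcal/mol, the gap of a pair by a median of 0.8 kcal/mol, signs left aside; eight of ten gaps keep within 2.0 kcal/mol; among the 151 pairs with a called gap at B3LYP-D3(BJ)/def2-SVP the order is the same at ωB97M-V/def2-TZVP for 119, the other way round for 4 and too close to call for 28; this pair is among those counted.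

Where a further pair of the class comes in, what the gap is at B3LYP-D3(BJ)/def2-SVP serves as the estimate at ωB97M-V/def2-TZVP, and 2.0 kcal/mol is what eight of ten keep within; against a gap's 0.8 kcal/mol, a barrier's own median move is 6.1 kcal/mol: twice as much or more; none of these numbers says how accurate either level is.

This pair's own move of the gap, 2.7 kcal/mol, lies beyond the 2.0 kcal/mol of eight in ten; the order of the two holds, with the 4-bromophenyl member the lower at B3LYP-D3(BJ)/def2-SVP as at ωB97M-V/def2-TZVP.

How often such an estimate holds was counted on some computed cases of the class; for further cases it may hold less often.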